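Start with what sits on the reacting atoms in `C/[N:2]=[N+:9](\C)[N-:3]C(=O)C(F)(F)F.C1CC1[C:7]#[CH:4]>>C[N:2]1[N:9](C)[N:3](C(=O)C(F)(F)F)[CH:4]=[C:7]1C1CC1`. N2 carries a methyl group and N3 a trifluoroacetyl group, while N9 between them bears a second methyl group and the positive charge. On the alkyne, C7 carries a cyclopropyl group and C4 a hydrogen.

As drawn, from left to right, this step is a 1,3-dipolar cycloaddition of an azimine to an alkyne.

Which bonds must change as drawn? N2-C7 and N3-C4 form. N2-N9 drops to a single bond, and the triple bond C7-C4 becomes a double bond. The product `CN1C(C2CC2)=CN(C(=O)C(F)(F)F)N1C` holds a five-membered ring.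

What could be foreseen from these structures? The forecaster reasoned that azimines would react more readily than azides, because their nitrogen-nitrogen bonds should be weak. It expected the unactivated alkyne to keep the barrier up. The forecaster judged the new carbon-nitrogen bonds strong and the dipole a high-energy species. The forecaster concluded that the step should run strongly downhill.

How high is the climb? The level is ωB97M-V/def2-TZVP//B3LYP-D3(BJ)/def2-SVP in the gas phase and the energies are given in electronic energy, unless something else is named; a barrier is counted from the separated molecules. The calculation finds a 12.8 kcal/mol barrier in electronic energy above the separated molecules at ωB97M-V/def2-TZVP//B3LYP-D3(BJ)/def2-SVP in the gas phase. The blind forecast of 13.0 kcal/mol for the barrier in electronic energy above the separated molecules at ωB97M-V/def2-TZVP//B3LYP-D3(BJ)/def2-SVP in the gas phase was 0.2 kcal/mol too high, which counts as a hit.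

What happens to that number on the same structures at other levels? Keeping the structures of the saddle point and of the minima on both sides as B3LYP-D3(BJ)/def2-SVP gave them, the barrier in electronic energy above the separated molecules in the gas phase is 6.4 kcal/mol at B3LYP-D3(BJ)/def2-SVP, 14.7 kcal/mol at B3LYP/6-31G(d), 11.6 kcal/mol at M06-2X/6-311+G(d,p), 5.7 kcal/mol at PBE0-D3(BJ)/def2-SVP and 12.8 kcal/mol at ωB97M-V/def2-TZVP.

Each of these can be set against the level that supplied the geometry. For the first, going from B3LYP-D3(BJ)/def2-SVP to B3LYP/6-31G(d)//B3LYP-D3(BJ)/def2-SVP, in electronic energy in the gas phase, raises the barrier, counted from the separated molecules, by 8.3 kcal/mol. For the second, going from B3LYP-D3(BJ)/def2-SVP to M06-2X/6-311+G(d,p)//B3LYP-D3(BJ)/def2-SVP, in electronic energy in the gas phase, raises the barrier, counted from the separated molecules, by 5.2 kcal/mol. For the third, going from B3LYP-D3(BJ)/def2-SVP to PBE0-D3(BJ)/def2-SVP//B3LYP-D3(BJ)/def2-SVP, in electronic energy in the gas phase, moves the barrier, counted from the separated molecules, by 0.7 kcal/mol, which counts as about the same.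

What does a surrounding continuum do to the climb? For the first solvent, going from the gas phase to a conductor-like polarizable continuum model of acetonitrile at B3LYP-D3(BJ)/def2-SVP, in electronic energy, raises the barrier, counted from the separated molecules, by 5.1 kcal/mol, and going from the gas phase to the SMD (solvation model based on density) continuum model of acetonitrile at B3LYP-D3(BJ)/def2-SVP, in electronic energy, raises the barrier, counted from the separated molecules, by 4.7 kcal/mol. For the second solvent, going from the gas phase to a conductor-like polarizable continuum model of toluene at B3LYP-D3(BJ)/def2-SVP, in electronic energy, raises the barrier, counted from the separated molecules, by 2.9 kcal/mol, and going from the gas phase to the SMD (solvation model based on density) continuum model of toluene at B3LYP-D3(BJ)/def2-SVP, in electronic energy, raises the barrier, counted from the separated molecules, by 1.6 kcal/mol.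

Where does the step lead? Its path shows a reaction energy of -45.9 kcal/mol in electronic energy between the minima at the two ends of the path at ωB97M-V/def2-TZVP//B3LYP-D3(BJ)/def2-SVP in the gas phase. That path also shows a reaction energy of -46.4 kcal/mol in electronic energy between the minima at the two ends of the path at B3LYP-D3(BJ)/def2-SVP in the gas phase. The calculation adds a reaction energy of -63.5 kcal/mol in electronic energy between the separate, relaxed molecules of the two sides at ωB97M-V/def2-TZVP//B3LYP-D3(BJ)/def2-SVP in the gas phase. The blind forecast of -45.0 kcal/mol for the reaction energy in electronic energy between the separate, relaxed molecules of the two sides at ωB97M-V/def2-TZVP//B3LYP-D3(BJ)/def2-SVP in the gas phase was 18.5 kcal/mol too high.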